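The groups at the reacting atoms can be read directly from the reaction as drawn, `C/[N+:9]([CH2-:5])=[CH:4]\C#N.C[C:6]#[C:1]C=O>>C[N:9]1[CH2:5][C:1](C=O)=[C:6](C)[C@H:4]1C#N`. The step drawn here, read from left to right, is a 1,3-dipolar cycloaddition of an azomethine ylide to an alkyne.

The ylide, `C/[N+:9]([CH2-:5])=[CH:4]\C#N`, offers three atoms to the step: C5, N9 and C4. C5 is a methylene end: it bears two hydrogens and no other group, and it is drawn with a formal negative charge. N9, the middle atom, carries a formal positive charge and a methyl group, and it is drawn with a double bond to C4. C4 bears one hydrogen and a cyano group, attached through the cyano carbon. The two ends of the ylide therefore differ: one is a bare methylene, the other a carbon with a cyano group.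

The alkyne, `C[C:6]#[C:1]C=O`, offers two atoms, C6 and C1, joined by a triple bond. C6 bears a methyl group. C1 bears an aldehyde group, attached through the carbonyl carbon. Neither alkyne carbon carries a hydrogen, and the two ends of this partner differ as well.

The product is `C[N:9]1[CH2:5][C:1](C=O)=[C:6](C)[C@H:4]1C#N`. Comparing it with the two reactants atom by atom, C4-C6 forms and C5-C1 forms. The drawing thus joins the cyano-bearing carbon of the ylide to the methyl-bearing carbon of the alkyne, and the methylene end to the carbon with the aldehyde group. C6-C1 is a triple bond in the alkyne and a double bond in the product. No bond breaks in the drawing.

N9 ends up with three single bonds, to C4, to C5 and to its methyl group, and the formal charges of the ylide are gone. The three atoms of the ylide and the two of the alkyne are now linked in one closed chain. The product contains a five-membered ring of one nitrogen and four carbons.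

Each group stays on the atom that brought it. The methyl group on C6 and the cyano group on C4 now stand on neighbouring ring atoms, and the aldehyde group on C1 stands next to the methylene C5. C4 carries four different substituents, namely hydrogen, the cyano group, N9 and C6, and it is drawn with a defined configuration.

Counted from the complex of the two partners, the energies are electronic, at B3LYP-D3(BJ)/def2-SVP in the gas phase; how far a bond has come is measured by the share made of its change in Wiberg bond order from end to end of the path. The barrier comes to 7.0 kcal/mol, the reaction energy to -59.6 kcal/mol. The saddle point in numbers: C4-C6 2.27 Å (bond order 0.29) and C5-C1 2.50 Å (bond order 0.19). There the two forming bonds have come 24% of their way on the mean; in its class, 123 steps computed alike, the median is 21% and eight of ten lie between 15% and 23%: this step lies at the upper edge of that span, within a point of its end. Halved at the median of their reaction energies, -67.2 kcal/mol, these steps show a median of 19% at the saddle points of the more downhill half and of 22% in the other half: in this class the bonds have come less far at the saddle points of the more downhill steps; this step is of the less downhill half. Beside two other classes computed alike, from the most downhill on, each with its median reaction energy and the median of how far the bonds have come at its saddle points: this step's class, 123 steps: -67.2 kcal/mol, 21%; a transfer of two hydrogens from an amine borane to a carbonyl group, 97 steps: -15.3 kcal/mol, 38%; a four-electron ring opening of a 1-azetine, 284 steps: -6.2 kcal/mol, 46%. Eight of ten or more of the steps of this step's class keep within 6 points of its median; allow for as much on a next step of the class; less far the more downhill that next step is.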